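Question: follow the step `CC(=O)C[C@:3]1([Br:5])[N:4]=[N:6]1>>CC(=O)C[C:3][Br:5].[N:4]#[N:6]` from the reactant end of its path to the product end, and say where the transition state lies and how high the barrier is.

Answer: the bonds to break are C3-N4 and C3-N6, and no bond forms. The reactant `CC(=O)C[C:3]1([Br:5])[N:4]=[N:6]1` holds a three-membered ring of C3, N4 and N6, with a double bond between N4 and N6. C3 is the one carbon of that ring. Outside the ring it carries Br5 and a methylene group, and that methylene group is attached to a ketone carbonyl, which in turn bears a methyl group. On the left C3 has four neighbours: N4, N6, Br5 and the methylene carbon. The nitrogen atoms N4 and N6 carry no substituent, and no formal charge appears anywhere in the drawing.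

The chain appears unaltered on the right of the arrow. There, in `CC(=O)C[C:3][Br:5]`, C3 has two neighbours, Br5 and the methylene carbon. N4 and N6 stand apart from it as `[N:4]#[N:6]`. The bond between N4 and N6 is drawn double on the left and triple on the right. The carbonyl group and the methyl group take no part in the bonds that change as drawn. One molecule on the left thus gives two on the right. The step drawn here, read from left to right, is a loss of dinitrogen from a diazirine to a carbene. Both ring bonds at C3 are lost, and N4 and N6 stay bonded to each other.

The path can now be put in numbers. For the energies, the level here is B3LYP-D3(BJ)/def2-SVP in the gas phase and the kind of energy electronic energy, save where another is named; a barrier is measured from the minimum at the reactant end of the path. For the bonds, the bond orders are of Wiberg's kind, in the IAO basis. The bonds to read are C3-N4 and C3-N6: 2% of the way along the stretch of the path in which the bonds change the electronic energy at B3LYP-D3(BJ)/def2-SVP in the gas phase lies 15.4 kcal/mol above the minimum at the reactant end of the path; C3-N4 measures 1.51 Å (bond order 0.94), C3-N6 measures 1.63 Å (0.88).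

Where does the transition state lie? 34% of the stretch of the path in which the bonds change lies before the transition state. Judged by how far the bond changes have come at the transition state, 43% on average (under 40% early, over 60% late), the transition state is central; the per cent of the stretch says where it lies on the way, which is another measure. What do C3-N4 and C3-N6 measure at that point? 34% of the way along the stretch of the path in which the bonds change the electronic energy at B3LYP-D3(BJ)/def2-SVP in the gas phase lies 34.9 kcal/mol above the minimum at the reactant end of the path; C3-N4 measures 1.78 Å (bond order 0.61), C3-N6 measures 2.07 Å (0.50). How high is the barrier? The calculation gives a 34.9 kcal/mol barrier in electronic energy above the minimum at the reactant end of the path at B3LYP-D3(BJ)/def2-SVP in the gas phase, and beside it stands a 35.3 kcal/mol barrier in electronic energy above the minimum at the reactant end of the path at ωB97M-V/def2-TZVP//B3LYP-D3(BJ)/def2-SVP in the gas phase.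

What is left of C3-N4 and C3-N6 at the close of the stretch? 97% of the way along the stretch of the path in which the bonds change the electronic energy at B3LYP-D3(BJ)/def2-SVP in the gas phase lies 18.7 kcal/mol above the minimum at the reactant end of the path; C3-N4 measures 2.48 Å (bond order 0.07), C3-N6 measures 2.72 Å (0.05). From the point at 97% of that stretch the energy has 7.2 kcal/mol yet to fall to the minimum at the product end of the path. For the whole step the calculation finds an 11.5 kcal/mol reaction energy in electronic energy between the minima at the two ends of the path at B3LYP-D3(BJ)/def2-SVP in the gas phase.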